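Student: When someone quotes "the barrier" for the hydrogen shift in `CCOC(=O)[C@H:4]1[CH:7]=[CH:8][CH:6]=[CH:5]C1`, which number do they mean?

Tutor: Start with the structures as drawn. The reactant is a six-membered ring. C4 carries the ester group and the hydrogen H4, and it is joined to C7. From C7 a chain of four carbons runs through C8 and C6 to C5. On the other side, one methylene group links C5 back to C4. In the step H4-C4 breaks and H4-C5 forms. C4-C7 rises to a double bond and C7-C8 drops to a single bond. C8-C6 rises to a double bond and C6-C5 drops to a single bond. The product is `CCOC(=O)C1=CC=CCC1`, with the ester group on a double-bonded carbon.

From the structures alone, the forecaster reasoned that the ring already brings H4 near C5, so that no conformational price would be paid. It reasoned that the neighbouring carbonyl would take up the electron density developing on C4, and that the barrier should therefore lie under that of the unsubstituted ring. For the reaction energy, the forecaster argued that the ester would become conjugated with both double bonds in the product, so the step should release some energy.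

Now a convention is needed: energies are given in electronic energy at ωB97M-V/def2-TZVP//B3LYP-D3(BJ)/def2-SVP in the gas phase, unless something else is named, and a barrier is counted from the reactant at its lowest located minimum. For this saddle point, in which the ester carbonyl group is s-trans to the forming C4-C7 double bond, the calculation finds a barrier in electronic energy above the reactant at its lowest located minimum at ωB97M-V/def2-TZVP//B3LYP-D3(BJ)/def2-SVP in the gas phase that comes to 41.2 kcal/mol. On the height of the climb, the blind forecast of 33.0 kcal/mol for the barrier in electronic energy above the reactant at its lowest located minimum at ωB97M-V/def2-TZVP//B3LYP-D3(BJ)/def2-SVP in the gas phase lies 8.2 kcal/mol under the calculated value. The blind forecast of -4.0 kcal/mol for the reaction energy in electronic energy between the separate, relaxed molecules of the two sides at ωB97M-V/def2-TZVP//B3LYP-D3(BJ)/def2-SVP in the gas phase lies 0.2 kcal/mol under the calculated value and counts as a hit.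

Next, the kind of energy. Zero-point energy is the vibrational energy that a molecule keeps even in its lowest vibrational state. Including it, going from electronic energy to electronic energy with zero-point energy at B3LYP-D3(BJ)/def2-SVP in the gas phase lowers the barrier, counted from the reactant at its lowest located minimum, by 3.2 kcal/mol. With thermal terms, going from electronic energy to enthalpy at B3LYP-D3(BJ)/def2-SVP in the gas phase lowers the barrier, counted from the reactant at its lowest located minimum, by 3.6 kcal/mol. One kind further on stands a barrier in free energy (harmonic, 1 atm) above the reactant at its lowest located minimum at ωB97M-V/def2-TZVP//B3LYP-D3(BJ)/def2-SVP in the gas phase that comes to 38.6 kcal/mol. Treating the low modes separately leaves a barrier in free energy (low modes after Grimme, 1 atm) above the reactant at its lowest located minimum at ωB97M-V/def2-TZVP//B3LYP-D3(BJ)/def2-SVP in the gas phase that comes to 38.3 kcal/mol. With the other standard state we have a barrier in free energy (harmonic, 1 M) above the reactant at its lowest located minimum at ωB97M-V/def2-TZVP//B3LYP-D3(BJ)/def2-SVP in the gas phase that comes to 38.6 kcal/mol.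

Finally, the level of theory on the same geometries: the barrier in electronic energy above the reactant at its lowest located minimum in the gas phase, always with the saddle point and the minima on both sides as optimised at B3LYP-D3(BJ)/def2-SVP, comes to 38.7 kcal/mol at B3LYP-D3(BJ)/def2-SVP, 39.6 kcal/mol at B3LYP-D3(BJ)/def2-TZVP, 41.1 kcal/mol at M06-2X/def2-TZVP, 36.8 kcal/mol at PBE0-D3(BJ)/def2-SVP and 41.2 kcal/mol at ωB97M-V/def2-TZVP. Against the geometry's own level, in electronic energy in the gas phase, the change from B3LYP-D3(BJ)/def2-SVP to B3LYP-D3(BJ)/def2-TZVP//B3LYP-D3(BJ)/def2-SVP moves the barrier, counted from the reactant at its lowest located minimum, by 0.9 kcal/mol, which counts as about the same. For another functional, in electronic energy in the gas phase, the change from B3LYP-D3(BJ)/def2-SVP to M06-2X/def2-TZVP//B3LYP-D3(BJ)/def2-SVP raises the barrier, counted from the reactant at its lowest located minimum, by 2.4 kcal/mol. And for the remaining one, in electronic energy in the gas phase, the change from B3LYP-D3(BJ)/def2-SVP to PBE0-D3(BJ)/def2-SVP//B3LYP-D3(BJ)/def2-SVP lowers the barrier, counted from the reactant at its lowest located minimum, by 1.9 kcal/mol.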